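Let's begin with the ring of six atoms in which the bonds change at the saddle point of this reaction: `CC(=O)N[C@:2](C)([CH2:5][CH:9]=[CH2:6])[CH:1]=[CH2:4]>>CC(=O)N/[C:2](C)=[CH:1]\[CH2:4][CH2:6][CH:9]=[CH2:5]`. Follow it around with me: C4, C1, C2, C5, C9, C6 and back to C4. At the saddle point the calculation finds these six atoms in a chair.

What do you see in the reactant? C2 carries four different groups: the amide nitrogen, a methyl group, a vinyl group made of C1 and C4, and an allyl group made of C5, C9 and C6. Now read along the carbon chain from C4 to C6. You meet a double bond, two saturated carbons, and another double bond. That is the arrangement of a Cope rearrangement.

Which bonds must change? The two ends of the chain are C4 and C6, and C6-C4 forms. In the same step C5-C2 breaks, and that is the bond between the two saturated carbons. So one bond forms and one breaks. What happens to the double bonds? C1-C4 drops to a single bond and C6-C9 drops to a single bond, while C2-C1 rises to a double bond and C9-C5 rises to a double bond.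

Now read the product. C5 has become a methylene end, double-bonded to C9, and C4 and C6 are saturated carbons in the middle of a new chain. C2 keeps its nitrogen and its methyl group, and these two stay attached throughout. C2 is now an alkene carbon, so the stereocentre of the reactant is gone. As drawn, the nitrogen and C4 stand on the same side of the new double bond.

How high is the pass between these two structures?

Energies are electronic, at B3LYP-D3(BJ)/def2-SVP; the barrier is counted from the minimum at the reactant end of the path; each number in a solvent rests on single points at the gas-phase geometries and is set against the gas phase; 0.5 kcal/mol or less counts as about the same. This rearrangement has a barrier of 28.0 kcal/mol in the gas phase in the calculation. With the conductor-like model, acetonitrile raises the barrier by 0.1 kcal/mol; toluene raises it by 0.1 kcal/mol: both count as about the same as in the gas phase. With SMD, acetonitrile lowers the barrier by 0.1 kcal/mol; toluene lowers it by 0.1 kcal/mol: both count as about the same as in the gas phase. The conductor-like model and SMD lie within 0.5 kcal/mol of each other in the barrier, for each solvent. The charges are IAO charges. The labelled atoms are, as drawn, the six carbons C1, C2, C4, C5, C6 and C9 of the chain: at them C6-C4 forms, C5-C2 breaks, C9-C5 and C2-C1 each rise to a double bond, and C6-C9 and C1-C4 each drop to a single bond. The labelled atoms bear about as much charge, whatever its sign, at the transition state as at the reactant end of the path. Of every 100 steps computed alike whose labelled atoms bear about as much charge, signs aside, at the transition state, acetonitrile in the conductor-like model lowers the barrier in 51, leaves it about the same in 33 and raises it in 16: this step is one of the 33 with about the same barrier; in SMD acetonitrile leaves this step's barrier about the same. B3LYP-D3(BJ)/def2-SVP puts this step's gas-phase barrier too low: on the same geometries ωB97M-V/def2-TZVP gives 36.0 kcal/mol.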